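`C[N+:8]([B-:6](F)(F)[CH2:2][CH:7]=[CH2:1])=[CH2:4]`

C1-C4 has to be made and C2-B6 has to be broken in `C[N+:8]([B-:6](F)(F)[CH2:2][CH:7]=[CH2:1])=[CH2:4]>>C[N:8]([B:6](F)F)[CH2:4][CH2:1][CH:7]=[CH2:2]`. The step drawn here, read from left to right, is a transfer of the allyl group from boron to the imine carbon within the adduct of an allylborane with an imine, over a ring of six, giving an aminoborane. Take nothing on trust and read the drawing atom by atom. On the left B6 carries two fluorine atoms, N8 and C2, and N8 carries a methyl group and is drawn double to C4. C2 is joined to C7, and C7 is drawn double to C1. N8 bears a formal positive charge and B6 a formal negative one. On the right C1 is joined to C4, C7 is drawn double to C2, and N8 is drawn single to C4 and still holds B6 with its two fluorine atoms; neither atom bears a formal charge. So C1-C7 drops to a single bond, N8-C4 drops to a single bond and C7-C2 gains double-bond character, all in the same step. Follow the chain C1, C7, C2, B6, N8, C4: its two ends are the atoms of the new bond. In the calculation the reacting atoms form a ring of six atoms at the transition state, and its shape is a chair.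

Terms first: the level is B3LYP-D3(BJ)/def2-SVP in the gas phase, the energies are given in electronic energy and a barrier is counted from the minimum at the reactant end of the path, unless something else is named. Also, the bond orders are of Wiberg's kind, in the IAO basis and the charges are IAO charges. The path runs in one stage.

How far apart are C1 and C4 at the opening of the stretch, and how long is C2-B6 there? 3% of the way along the stretch of the path in which the bonds change, the electronic energy at B3LYP-D3(BJ)/def2-SVP in the gas phase lies 1.3 kcal/mol above the minimum at the reactant end of the path; C1-C4 measures 2.69 Å (bond order 0.10), C2-B6 measures 1.67 Å (0.80).

Where does the transition state lie? The transition state is reached at 39% of the stretch of the path in which the bonds change. How high is it? For the climb the calculation gives a barrier that comes to 5.5 kcal/mol above the minimum at the reactant end of the path, in electronic energy at B3LYP-D3(BJ)/def2-SVP in the gas phase. Beside it stands a barrier that comes to 8.7 kcal/mol above the minimum at the reactant end of the path, in electronic energy at ωB97M-V/def2-TZVP//B3LYP-D3(BJ)/def2-SVP in the gas phase. How much of the change in bond order has been spent at the transition state? At the transition state the two forming and breaking bonds stand, on average, at 35% of their change in bond order; under 40% counts as early and over 60% as late, so it is early; the per cent of the stretch measures something else, the place on the way.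

And at the close of the stretch, what do C1-C4 and C2-B6 measure? 99% of the way along the stretch of the path in which the bonds change, the electronic energy at B3LYP-D3(BJ)/def2-SVP in the gas phase lies 18.7 kcal/mol below the minimum at the reactant end of the path; C1-C4 measures 1.56 Å (bond order 0.96), C2-B6 measures 2.56 Å (0.07). From the point at 99% of that stretch the energy has 4.9 kcal/mol yet to fall to the minimum at the product end of the path. The step as drawn has a reaction energy that comes to -23.6 kcal/mol between the minima at the two ends of the path, in electronic energy at B3LYP-D3(BJ)/def2-SVP in the gas phase.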